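`CC(C)O[C:4](=[CH2:8])[N-:7][N+:9]#[C:6]c1ccccc1>>CC(C)O[C:4]1=[N:7][N:9]=[C:6](c2ccccc2)[CH2:8]1`

`c1ccc([C:6]#[N+:9][N-:7][C:4](c2cccnc2)=[CH2:8])cc1>>c1ccc([C:6]2=[N:9][N:7]=[C:4](c3cccnc3)[CH2:8]2)cc1`

One class holds both reactions shown: taken from left to right as drawn, either one is a 1,5-electrocyclisation of an N-vinyl nitrile imine.

The single change between the two reactions is the group on C4: the isopropoxy member carries an isopropoxy group there, bound through its oxygen, and the 3-pyridyl member carries a 3-pyridyl group, bound through a ring carbon. The left-hand side of each reaction is an open chain. Its atoms, in sequence, are C8, a methylene end, then C4, N7, N9 and C6, and C6 bears a phenyl ring. N9 carries a formal positive charge and N7 a formal negative charge. The right-hand side of each reaction is a five-membered ring with no formal charges. Its ring atoms are C4, N7, N9, C6 and C8, and C8 is a ring methylene. The right-hand side has a bond that the left-hand side lacks, C6-C8, and this bond joins the two ends of the chain. No atom of the left-hand side loses its bond to a neighbour. C4-C8, double on the left, drops to a single bond. N7-C4, single on the left, rises to a double bond. C6-N9 is a triple bond on the left and a double bond on the right. The changed group sits directly on C4 on both sides, in the chain and in the ring, so it stands on an atom whose bonds change, and its own bonds are drawn alike on the two sides.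

The four numbers rest on the structures optimised at B3LYP-D3(BJ)/def2-SVP, on which the harmonic frequencies are computed at the same level; which member has the lower, that is the more negative, reaction energy is said only for differences above 1.0 kcal/mol; the level B3LYP-D3(BJ)/def2-SVP and the gas phase are common to the four reaction energies; either member's reaction energy is a difference between the reactant and the product, each at its lowest located minimum: right-hand side less left-hand side; the conditions behind a free energy are an ideal gas at 1 atm for each molecule, and 298.15 K. The isopropoxy member's reaction energy in electronic energy amounts to -44.7 kcal/mol, the 3-pyridyl member's to -41.9 kcal/mol; the difference comes to 2.8 kcal/mol, and the lower value belongs to the isopropoxy member. For the reaction energy in free energy the calculation returns -40.7 kcal/mol for the isopropoxy member and -38.0 kcal/mol for the 3-pyridyl member, so that the isopropoxy member lies 2.7 kcal/mol lower. The difference, the 3-pyridyl member's reaction energy less the isopropoxy member's, is what a formal exchange would cost or give: the 3-pyridyl member's reaction forwards together with the isopropoxy member's backwards. From electronic energy to free energy, +4.0 kcal/mol is the shift of the isopropoxy member's reaction energy and +3.9 kcal/mol that of the 3-pyridyl member's; with its sign, the difference is +2.8 kcal/mol before and +2.7 kcal/mol after the change, 0.1 kcal/mol apart. The count for this class covers 86 pairs built from 59 reactions: a pair's difference changes by a median of 0.3 kcal/mol, against 3.6 kcal/mol for a reaction energy alone, both as sizes; in eight pairs out of ten the change is 0.7 kcal/mol or less; a lower member is named in electronic energy in 54 pairs; in free energy that member stays lower in 49, gives way in none, and the call is too close in 5; this pair is one of the pairs counted for the class. If a further pair from the class is to be judged, the difference in free energy can be put equal to the one in electronic energy, a rule that is off by 0.7 kcal/mol or less eight times out of ten; the lower member stays the lower in 49 of 54 pairs that can be ranked; one reaction energy alone shifts by 3.6 kcal/mol in the median, at least double the 0.3 kcal/mol of a difference; agreement between the two settings is counted; the accuracy of the harmonic treatment is a separate matter. Carried over unchanged, this pair's difference would be off by 0.1 kcal/mol, within the 0.7 kcal/mol allowed; the ranking is the same both times: the isopropoxy member lies lower in electronic energy and in free energy.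

How often such an estimate holds was counted on some computed cases of the class; for further cases it may hold less often.

On the same geometries the more reliable ωB97M-V/def2-TZVP gives electronic reaction energies of -56.1 kcal/mol for the isopropoxy member and -52.4 kcal/mol for the 3-pyridyl member.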